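`c1ccc(cc1)[C@H]1CNC(C21CC[N:4](CC2)[C:1]1([CH2:8][CH2:5][CH2:3][CH2:7][CH2:6]1)[CH:2]=C(C)C)=O`

An alkenyl group, attached through C2, and the nitrogen N4 of a piperidine ring both sit on C1 of the carbocycle, and the piperidine carries a spiro-fused lactam bearing a phenyl group. The whole molecule is `c1ccc(cc1)[C@H]1CNC(C21CC[N:4](CC2)[C:1]1([CH2:8][CH2:5][CH2:3][CH2:7][CH2:6]1)[CH:2]=C(C)C)=O`. The moving part is the ring C1-C6-C7-C3-C5-C8, which closes through the C8-C1 bond. What happens here is a cyclohexane ring moving out of its chair. Both substituents stay attached throughout, and no bond forms or breaks. The origin of energies and coordinates is a neural network potential named OrbMol v2.

The forecaster started from the bare parent ring, where leaving the chair meant climbing over a half-chair-like crest and settling into a twist-boat, at a cost set mainly by eclipsing along the ring bonds and some angle strain. Attention then turned to C1, a fully substituted centre, where C2 pressed against the hydrogens on C7 and C5 and N4 was crowded by its own ring and by that ring's gauche relationships with C6 and C8. That built-in strain was judged to raise the starting chair somewhat, and the forecaster reasoned that the twist-boat could relieve it, with C1 moving to a spot where its two groups straddled the ring and the contact between C2 and those hydrogens eased. The end form was therefore put somewhat below the cost in the parent ring. The crest was thought to gain less, for the crowded centre resisted torsional change, and the path was taken to choose a flattening remote from C1, with the torsions around C3, C5 and C7 doing most of the eclipsing. The distant lactam and phenyl portion was treated as a spectator, with only slight rotation about the bond from C1 to N4 and small adjustments of the alkenyl group.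

The calculation followed this ring from the starting chair to the next minimum. The potential imitates ωB97M-V with def2-TZVPD. From the chair the ring moves to a twist-boat. C2 on C1 is axial and N4 on C1 is equatorial in the starting chair. Whether this chair is the lower of the two was not computed. Gas-phase electronic energy is meant, measured from the starting minimum, unless said otherwise. The ring makes a climb of 10.0 kcal/mol in electronic energy to the saddle point and faces a free energy barrier of 9.9 kcal/mol at 298 K (low modes after Grimme). The path was traced from one initial conformer. Counted from the start, the final form is 5.8 kcal/mol higher in electronic energy. The free energy of the step at 298 K comes to 5.6 kcal/mol. The twist-boat faces a barrier of 4.2 kcal/mol in electronic energy for the way back. The total pucker of the ring reads 0.59 Å in the transition state, against 0.57 Å in the chair and 0.77 Å in the twist-boat. The step ends before the inverted chair, which was not calculated. For the barrier in electronic energy the guess, 10.0 kcal/mol, equals what was computed. The guess of 4.5 kcal/mol for the end minus the start in electronic energy came out 1.3 kcal/mol too low.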